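In `C1CC1[C:8]#[N+:6][O-:1]`, a cyclopropyl group sits on C8, and C8 is triply bonded to N6, which in turn carries O1. N6 bears a formal positive charge and O1 a formal negative charge. In `Cl[CH:9]=[CH2:4]`, a chlorine sits on C9, while C4 carries two hydrogens and nothing else. C9 and C4 are joined by a double bond. These are the four ends that can meet: C8 and O1 on one molecule, C9 and C4 on the other.

Which ends pair up? Two pairings are possible, and each forms two new bonds. The path named substituted carbon at carbon runs as `C1CC1[C:8]#[N+:6][O-:1].Cl[CH:9]=[CH2:4]>>Cl[C@@H:9]1[C:8](C2CC2)=[N:6][O:1][CH2:4]1`: C8-C9 forms and O1-C4 forms, and the chlorine-bearing carbon ends up bonded to the carbon that carries the cyclopropyl group. On the path named substituted carbon at oxygen, C8-C4 forms and O1-C9 forms, and the product is `Cl[C@H:9]1[CH2:4][C:8](C2CC2)=[N:6][O:1]1`, with the chlorine-bearing carbon bonded to O1. Each product as drawn holds a ring of five atoms. The bond between C9 and C4 drops to a single bond on both paths. C8-N6, triple as drawn, is double in both products.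

Which pairing should come with the lower barrier? From the structures, the forecaster expected that the substituted carbon at oxygen path would have the lower barrier. It reasoned that the chlorine would polarize the alkene and leave more electron density at C4 in the relevant frontier orbital. The forecaster thought that C4 would pair naturally with C8 as the electrophilic end of the other molecule. The forecaster argued that C9 would be the natural partner for O1. The forecaster reasoned that the rival pairing would press the cyclopropyl group on C8 against the chlorine on C9. It judged that this contact would count against the substituted carbon at carbon path.

What follows is electronic energy at ωB97M-V/def2-TZVP on geometries from B3LYP-D3(BJ)/def2-SVP in the gas phase, with each barrier counted from the separated molecules, wherever nothing else is named. The blind forecast that the substituted carbon at oxygen path would have the lower barrier does not hold: the barrier in electronic energy above the separated molecules at ωB97M-V/def2-TZVP//B3LYP-D3(BJ)/def2-SVP in the gas phase on the substituted carbon at carbon path, 14.3 kcal/mol, and that on the substituted carbon at oxygen path, 13.7 kcal/mol, are about the same.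

How far have the new bonds come at each saddle point? Bond orders are Wiberg bond orders in the IAO basis and charges are IAO charges, at B3LYP-D3(BJ)/def2-SVP. Two distances per path speak to the question. The calculation shows 2.17 Å for C8-C9 and 2.27 Å for O1-C4 at the transition state of the substituted carbon at carbon path. For the rival pairing, the optimised structure has 2.16 Å for C8-C4 and 2.38 Å for O1-C9 at the transition state of the substituted carbon at oxygen path. Each transition state has the reacting atoms in a ring of five atoms. The transition state is early in both paths.

Where does charge sit on the two alkene carbons at these saddle points? With C8 meeting the chlorine-bearing carbon, the alkene carbons come to -0.17 e on C9 at the transition state of the substituted carbon at carbon path and -0.25 e on C4. With the ends swapped, they come to -0.32 e on C4 at the transition state of the substituted carbon at oxygen path and -0.12 e on C9. For the two ends of the other molecule, the two paths are about the same in the charge on C8 and the charge on O1, all at the transition state.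

What do the two rings come to once closed? The reaction energy in electronic energy between the separate, relaxed molecules of the two sides at ωB97M-V/def2-TZVP//B3LYP-D3(BJ)/def2-SVP in the gas phase on the substituted carbon at oxygen path, -53.2 kcal/mol, is lower than that on the substituted carbon at carbon path, -48.4 kcal/mol.

That leaves the two barriers side by side. The barrier in electronic energy above the separated molecules at ωB97M-V/def2-TZVP//B3LYP-D3(BJ)/def2-SVP in the gas phase of the substituted carbon at oxygen path and that of the substituted carbon at carbon path lie 0.6 kcal/mol apart, which counts as about the same. The substituted carbon at oxygen path and the substituted carbon at carbon path lie too close to name a winner. One further pair of barriers remains: the barrier in electronic energy above the separated molecules at B3LYP-D3(BJ)/def2-SVP in the gas phase on the substituted carbon at carbon path, 10.0 kcal/mol, and that on the substituted carbon at oxygen path, 9.4 kcal/mol, are about the same.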